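`C[CH:4]=[O:6].N=[C:3]=[NH:2]`

The ring of atoms in which the bonds change holds four atoms at the saddle point, C4, O6, C3 and N2, and it belongs to this reaction: `C[CH:4]=[O:6].N=[C:3]=[NH:2]>>[H]/N=[C:3]1\[O:6][CH:4](C)[NH:2]1`. What changes in this step is this: a carbon-nitrogen bond forms, a carbon-oxygen bond forms, a carbon-nitrogen double bond becomes a single bond and a carbon-oxygen double bond becomes a single bond; the class of this step holds steps that start from two molecules, taken from a public data set and computed anew, that share one pattern of such changes with it. The class takes in which changing bonds share an atom and leaves out all else in a structure; in size the members go up to 9 non-hydrogen atoms. One molecule, `C[CH:4]=[O:6]`, is acetaldehyde. Its carbonyl carbon C4 carries a methyl group and one hydrogen and is doubly bonded to O6, which bears nothing else. The other molecule, `N=[C:3]=[NH:2]`, is the parent carbodiimide, a chain of three heavy atoms with C3 at its centre. C3 bears no hydrogen and has two double bonds, one to N2 and one to a second nitrogen that carries no label; each nitrogen bears one hydrogen. The new bonds join the two molecules at both ends of one double bond from each. C4-N2 forms between the carbonyl carbon and the labelled nitrogen, and O6-C3 forms between the carbonyl oxygen and the central carbon. C4-O6 drops to a single bond, and N2-C3 drops to a single bond. The product, `[H]/N=[C:3]1/[NH:2][CH:4](C)[O:6]1`, has a new four-membered ring with oxygen and nitrogen at opposite corners. C4 now bears the methyl group, its hydrogen, O6 and N2, and C3 bears O6, N2 and a double bond to the nitrogen outside the ring. In this class two molecules meet at the saddle point; level, geometries and harmonic frequencies: B3LYP-D3(BJ)/def2-SVP; ideal gases, 298.15 K, 1 atm each; barriers count from the separated molecules. To reach a free energy of activation the electronic barrier is corrected for zero-point energy, for thermal enthalpy and, through minus the temperature times its change, for entropy. In electronic energy the barrier is 31.1 kcal/mol, in free energy 44.1 kcal/mol: this step's correction comes to +13.0 kcal/mol. Taken alone the entropy term amounts to +12.1 kcal/mol; joining two freely moving molecules into one unit at the saddle point trades translation and rotation for vibration. +14.1 kcal/mol is the median correction over 46 of the class's steps, and +12.8 kcal/mol to +15.1 kcal/mol holds four in five of them; the step told here lies inside that range. With 14.1 kcal/mol added, the electronic barrier met the barrier in free energy within 1.3 kcal/mol in at least four of five counted steps; the same serves for a further step of the class. Tried on this step: 31.1 kcal/mol and 14.1 kcal/mol add up to 45.2 kcal/mol; the calculation gives 44.1 kcal/mol: 1.1 kcal/mol off, inside the margin.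

How often such an estimate holds was counted on some computed cases of the class; for further cases it may hold less often.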